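Notes on one step, for later use: `CN1CC[C@](C#Cc2cccc(-c3cccc(C(N)=O)c3)c2)([OH:5])C1=O.CN(C)c1cc[n+:7]([C:4](C)=O)cc1.CC(C)C(=O)[O-:3]>>CN1CC[C@](C#Cc2cccc(-c3cccc(C(N)=O)c3)c2)([O:5][C:4](C)=O)C1=O.CC(C)C(=O)[OH:3].CN(C)c1cc[n:7]cc1`.

The forecaster judged the acyl carbon C4 to be highly electrophilic. The forecaster saw the structures, the changing bonds, the method and what was asked, but no number.

As drawn, the step is an acyl transfer from an acyl pyridinium ion to an alcohol, with a carboxylate taking the proton.

Reading the drawing: in the substrate, O5 carries H5 and stands on a ring carbon that also bears the alkyne and adjoins the ring carbonyl. In the acetyl dimethylaminopyridinium, C4 is the acetyl carbon, bonded to the ring nitrogen N7, and this ion has a formal positive charge. The isobutyrate has a formal negative charge. In the products, O5-C4 and H5-O3 are new bonds, while C4-N7 and O5-H5 are lost.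

Back to the forecaster's reasoning. It reasoned that the isobutyrate would be a strong base in the gas phase. The forecaster argued that the alkynyl group and the lactam carbonyl would make the hydroxyl proton somewhat more acidic than in a simple tertiary alcohol. Those features should lower the barrier. Against this, the forecaster thought that O5 would be a hindered tertiary centre. It also expected the dimethylamino group to strengthen C4-N7 somewhat and to make the pyridine a less eager leaving group. The forecaster reasoned that part of the barrier would go to losing the electrostatic attraction within a tight ion pair. The forecaster concluded with one figure for the barrier. For the transition state, the forecaster pictured a near-tetrahedral C4 with O5 well engaged. It expected O5-C4 to be longer than a finished single bond. It also expected C4-N7 to be clearly stretched, since the good leaving group should depart as the oxygen enters.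

Now to the calculation itself. Behind both geometries and energies stands a neural network potential, OrbMol v2. The potential imitates ωB97M-V with def2-TZVPD. Electronic energies were corrected by a small network trained on similar steps at the potential's target DFT level. The convention for these notes: barriers are counted from the starting minimum, as gas-phase electronic energy; at the reactant end the molecules form one complex.

First the height. The computed step has an activation barrier of 13.9 kcal/mol. The blind guess of 13.0 kcal/mol for the barrier proved 0.9 kcal/mol too low. Only one starting conformer and arrangement of the partners was followed.

For the step as a whole there is an energy of reaction of -8.2 kcal/mol from start to end of the path, where the products lie together as one complex.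

Next, the geometry and the bonding. One note on method: the Wiberg bond orders are those of GFN2-xTB.

Take the proton H5. The O5-H5 bond shows O5-H5 measuring 1.01 Å at the start of the path and an O5-H5 distance of 1.49 Å in the transition structure. Its partner H5-O3 shows H5-O3 of length 1.05 Å in the transition structure and an H5-O3 distance of 0.98 Å in the path's last minimum. The saddle point carries an O5-H5 bond order of 0.17 in the transition structure and an H5-O3 bond order of 0.67.

Now the acyl carbon C4. Its two bonds carry a C4-N7 bond order of 0.82 and an O5-C4 bond order of 0.33.

The bond to the pyridine nitrogen comes next, with a C4-N7 distance of 1.46 Å at the path's start and a C4-N7 distance of 1.53 Å in the transition structure. The guess of 2.00 Å for C4-N7 was 0.47 Å too long.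

Last item for these notes: the optimised structures give O5-C4 at 1.36 Å at the product end of the path and an O5-C4 distance of 1.98 Å at the saddle point. The guess of 1.75 Å for O5-C4 turned out 0.23 Å too short. Zero-point energy is left out of the electronic energies, and a hydrogen moves in this step. The path ends with the pyridine off the carbon, and a shallow adduct in between cannot be ruled out at the reference level.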